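`NC[CH:9](O)[CH2:2][CH:4]=O`

C9 carries a hydroxyl group, an aminomethyl group and the hydrogen H9, and its neighbour C2 is a methylene carbon that bears the formyl carbon C4. The reaction as drawn is `NC[CH:9](O)[CH2:2][CH:4]=O>>NC[C:9](O)([CH:4]=O)[CH3:2]`. Four bonds change in this one step. C2-H9 forms and C9-C4 forms, while C9-H9 breaks and C2-C4 breaks. The formyl group and H9 therefore trade places across the bond between C2 and C9, and C2 ends up as a methyl group on C9. The four-atom ring of the transition state is made up of C2, C9, C4 and H9.

From these structures one would expect the hydroxyl group to set the sequence. The forecaster reasoned that oxygen lone pairs would make up for the loss of hydride character at C9. It expected C9-H9 to stretch first, with H9 sliding toward C2 while C2-C4 stayed largely intact. The formyl carbon C4 would swing across to C9 only once C9 had become electron-poor. A hydride-shift phase and then a formyl-shift phase should pass through one transition state, so the forecaster inferred a path in two stages. That transition state should sit roughly midway, neither early nor late. The forecaster reasoned that two groups bridging one carbon-carbon bond at once would make the exchange costly, and mistook the formyl group for a weak migrator that would add to the cost, though formyl and other acyl groups generally migrate readily.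

What follows is electronic energy at B3LYP-D3(BJ)/def2-SVP in the gas phase wherever nothing else is named, with each barrier counted from the minimum at the reactant end of the path. Bond orders are Wiberg bond orders in the IAO basis. Watch C9-C4 and C9-H9 on the climb: at 26% of the stretch of the path in which the bonds change the electronic energy at B3LYP-D3(BJ)/def2-SVP in the gas phase is 75.7 kcal/mol above the minimum at the reactant end of the path, with C2-H9 at 1.71 Å (bond order 0.09), C9-C4 at 1.72 Å (0.51), C9-H9 at 1.12 Å (0.77), C2-C4 at 1.48 Å (1.02).

Do the bonds at C9 change together or one after the other? The blind forecast that C9-H9 would change before C9-C4 along the path does not hold: along the path C9-C4 changes before C9-H9. C9-C4 reaches half of its change at 23% of the stretch of the path in which the bonds change, while C9-H9 reaches half of its change at 44% of that stretch. As for the shape of the path, the blind forecast that the path would run in two stages does not hold: the path runs in one stage.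

Where does the transition state lie? The transition state comes at 42% of the stretch of the path in which the bonds change. The blind forecast that the transition state would be central holds: the four forming and breaking bonds have made 44% of their change in bond order at the transition state, on average: by that measure (under 40% early, over 60% late) it is central; where it lies on the way, in per cent of the stretch, is another measure. The climb to this saddle point comes to a barrier of 84.3 kcal/mol in electronic energy above the minimum at the reactant end of the path at ωB97M-V/def2-TZVP//B3LYP-D3(BJ)/def2-SVP in the gas phase. The path's own profile has a barrier of 85.8 kcal/mol in electronic energy above the minimum at the reactant end of the path at B3LYP-D3(BJ)/def2-SVP in the gas phase. The blind forecast of 62.0 kcal/mol for the barrier in electronic energy above the minimum at the reactant end of the path at B3LYP-D3(BJ)/def2-SVP in the gas phase came out 23.8 kcal/mol too low.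

What of C2-C4, the bond that holds the formyl carbon on C2? Along the path C9-H9 changes before C2-C4, and C2-C4 reaches half of its change at 84% of the stretch of the path in which the bonds change. Turn now to C2-C4 and C2-H9 on the far side of the saddle point: at 73% of the stretch of the path in which the bonds change the electronic energy at B3LYP-D3(BJ)/def2-SVP in the gas phase is 62.5 kcal/mol above the minimum at the reactant end of the path, with C2-H9 at 1.12 Å (bond order 0.87), C9-C4 at 1.49 Å (0.98), C9-H9 at 1.84 Å (0.05), C2-C4 at 1.68 Å (0.63). At 73% of that stretch the path is not yet at its end: the energy there lies 65.8 kcal/mol above the minimum at the product end of the path. The calculation gives a reaction energy in electronic energy between the minima at the two ends of the path at B3LYP-D3(BJ)/def2-SVP in the gas phase that comes to -3.3 kcal/mol.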